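Notes to self: start from the groups in `CC(=O)/[CH:2]=[N+:3](/C)[O-:1].C[C:4](C)=[N:6]C(F)(F)F>>CC(=O)[C@@H:2]1[N:3](C)[O:1][N:6](C(F)(F)F)[C:4]1(C)C`. C2 carries a carbonyl group and one hydrogen and is bonded to N3. N3 carries a methyl group and O1, with the positive charge on N3 and the negative charge on O1. In the partner, C4 carries two methyl groups and N6 carries a trifluoromethyl group. C2-C4 and O1-N6 are the new bonds, and C2, N3, O1, N6 and C4 end up in a product ring of five atoms. C2-N3 drops to a single bond, and so does C4-N6.

The step drawn here, read from left to right, is a 1,3-dipolar cycloaddition of a nitrone to an imine. This way round is one of two ways in which these two partners could add; calculation alone does not settle which way such partners take in an experiment.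

The saddle point studied here is exo, with the nitrone's carbonyl group s-trans to the reacting C2-N3 double bond. Open questions: how high is it, and what happens to that number when the kind of energy or the starting point of the count changes?

Unless something else is named, an energy here is an electronic energy at ωB97M-V/def2-TZVP on geometries from B3LYP-D3(BJ)/def2-SVP in the gas phase and a barrier is counted from the separated molecules. On that convention the calculation finds a barrier that comes to 27.9 kcal/mol in electronic energy above the separated molecules at ωB97M-V/def2-TZVP//B3LYP-D3(BJ)/def2-SVP in the gas phase.

Now go through the kinds of energy, one at a time. Zero-point energy comes in next, giving a barrier that comes to 29.7 kcal/mol in electronic energy with zero-point energy above the separated molecules at ωB97M-V/def2-TZVP//B3LYP-D3(BJ)/def2-SVP in the gas phase. Enthalpy gives a barrier that comes to 28.7 kcal/mol in enthalpy above the separated molecules at ωB97M-V/def2-TZVP//B3LYP-D3(BJ)/def2-SVP in the gas phase. The harmonic free energy brings a barrier that comes to 44.9 kcal/mol in free energy (harmonic, 1 atm) above the separated molecules at ωB97M-V/def2-TZVP//B3LYP-D3(BJ)/def2-SVP in the gas phase.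

Soft vibrations get a treatment of their own: each vibration's entropy is taken between that of a harmonic oscillator and that of a free rotor, closer to the rotor the softer the vibration, and the vibrational terms apart from entropy stay harmonic. With that treatment the step has a barrier that comes to 45.0 kcal/mol in free energy (low modes after Grimme, 1 atm) above the separated molecules at ωB97M-V/def2-TZVP//B3LYP-D3(BJ)/def2-SVP in the gas phase.

The standard state is the last thing to switch. The harmonic treatment then gives a barrier that comes to 43.0 kcal/mol in free energy (harmonic, 1 M) above the separated molecules at ωB97M-V/def2-TZVP//B3LYP-D3(BJ)/def2-SVP in the gas phase. The treatment of low modes gives a barrier that comes to 43.1 kcal/mol in free energy (low modes after Grimme, 1 M) above the separated molecules at ωB97M-V/def2-TZVP//B3LYP-D3(BJ)/def2-SVP in the gas phase.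

From where is the barrier counted, though? Two partners offer two starting points. Counted from the complex that they form at the reactant end of the path, the calculation has a barrier that comes to 37.3 kcal/mol in electronic energy above the complex of the two partners at ωB97M-V/def2-TZVP//B3LYP-D3(BJ)/def2-SVP in the gas phase. The same complex, in free energy, carries a barrier that comes to 40.5 kcal/mol in free energy (low modes after Grimme, 1 M) above the complex of the two partners at ωB97M-V/def2-TZVP//B3LYP-D3(BJ)/def2-SVP in the gas phase.

The geometry level has its own gap between the two starting points. Counted from the complex of the two partners the barrier in electronic energy at B3LYP-D3(BJ)/def2-SVP in the gas phase is 13.1 kcal/mol higher than counted from the separated molecules. Keep basis-set superposition in mind: with a double-zeta basis, partners that sit close use each other's basis functions, so the complex and the saddle point both come out a few kcal/mol too low relative to the separated molecules.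

Where does the step lead? The step has a reaction energy of 26.3 kcal/mol in electronic energy between the minima at the two ends of the path at B3LYP-D3(BJ)/def2-SVP in the gas phase. The path has a reaction energy of 17.6 kcal/mol in electronic energy between the minima at the two ends of the path at ωB97M-V/def2-TZVP//B3LYP-D3(BJ)/def2-SVP in the gas phase.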